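`CO[c:2]1o[cH:7][cH:6][cH:5]1.C1CC1[CH:3]=[O:9]>>CO[C@:2]12O[C@H:7]([CH:6]=[CH:5]1)[C@H:3](C1CC1)[O:9]2`

`Br[c:2]1o[cH:7][cH:6][cH:5]1.C1CC1[CH:3]=[O:9]>>Br[C@@:2]12O[C@@H:7]([CH:6]=[CH:5]1)[C@@H:3](C1CC1)[O:9]2`

Read from left to right, both reactions drawn here are of one class: each is a hetero-Diels-Alder reaction of a diene with a heterodienophile.

One group on C2 is the single change between the two drawings: the methoxy member carries a methoxy group there, and the bromo member carries a bromine atom. In each member, the molecule bearing that group is a furan, a five-membered ring of one oxygen and four carbons. C2 is joined to C5, C5 to C6 and C6 to C7, and the ring oxygen links C7 back to C2. The ring's two double bonds are drawn at C5-C2 and C7-C6. The partner in both reactions is cyclopropanecarbaldehyde, an aldehyde whose carbon C3 bears a cyclopropyl ring and is double-bonded to O9.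

Two bonds form in each reaction, C7-C3 and C2-O9, and no bond breaks. C3-O9 drops to a single bond, as do C5-C2 and C7-C6, while C6-C5 rises to a double bond. The changed group sits directly on C2, one end of the new C2-O9 bond.

Each product is a bridged bicycle. A new six-membered ring runs through C2, C5, C6, C7, C3 and O9, and the furan oxygen spans C2 and C7. C2 keeps its methoxy group or bromine atom, and C3 keeps its cyclopropyl ring.

Every barrier below is an electronic energy at B3LYP-D3(BJ)/def2-SVP; for either member a barrier is the height above the separated molecules; no structure is optimised anew in the solvent model: the geometries are the gas-phase ones; gaps of 1.0 kcal/mol or less are left uncalled.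

In the gas phase one finds a barrier of 16.8 kcal/mol for the methoxy member and of 27.0 kcal/mol for the bromo member: the two lie 10.2 kcal/mol apart, and the methoxy member has the lower barrier.

In a conductor-like polarizable continuum model of acetonitrile the barrier is 17.7 kcal/mol for the methoxy member and 26.6 kcal/mol for the bromo member; between the two lies a gap of 8.9 kcal/mol, the methoxy member being the lower.

The methoxy member's barrier moves by +0.9 kcal/mol from the gas phase to the conductor-like model of acetonitrile, the bromo member's by -0.4 kcal/mol; the gap, the bromo member's barrier less the methoxy member's, goes from +10.2 kcal/mol to +8.9 kcal/mol: a move of 1.3 kcal/mol.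

Taking the counted pairs of the class together, 501 pairs of 513 reactions, the same change of medium moves a barrier by 0.9 kcal/mol in the median and a pair's gap by 0.6 kcal/mol, sizes without sign; eight of ten gaps move by 1.3 kcal/mol or less; 350 of the pairs have a gap that is called in the gas phase: in the conductor-like model of acetonitrile the order is kept in 322 of these, turned round in none and too close to call in 28; this pair is one of those counted.

Where a further pair of the class comes in, carry the gap over from the gas phase to the conductor-like model of acetonitrile unchanged and allow 1.3 kcal/mol, which covers eight cases of ten; the barriers themselves move somewhat further: 0.9 kcal/mol in the median against 0.6 kcal/mol, less than twice as far; these numbers are on the change of medium alone, not on how true the continuum model is.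

The gap of this pair moves by 1.3 kcal/mol, which lies within the 1.3 kcal/mol of eight in ten; the order of the two holds, with the methoxy member the lower in the gas phase as in the conductor-like model of acetonitrile.

How often such an estimate holds was counted on some computed cases of the class; for further cases it may hold less often.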